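`C[C:6]1=[CH:1][CH2:4][S:2](=O)(=O)[CH2:8][CH:3]=[C:10]1c1ccccn1`

The bonds to look at are C4-S2 and C8-S2, the two links from the sulfur into the ring, and the reaction as drawn is `C[C:6]1=[CH:1][CH2:4][S:2](=O)(=O)[CH2:8][CH:3]=[C:10]1c1ccccn1>>C/[C:6]([CH:1]=[CH2:4])=[C:10](\c1ccccn1)[CH:3]=[CH2:8].O=[S:2]=O`. The step drawn here, read from left to right, is a cheletropic loss of sulfur dioxide from a 2,7-dihydrothiepine 1,1-dioxide to a hexa-1,3,5-triene whose middle double bond is cis along the chain. In the triene that forms, the chain runs cis through the middle double bond, so the two other groups on that bond, one of them a methyl group, stand cis to each other; whether the bond is labelled E or Z depends only on the priority ranks of its groups. The reactant is a seven-membered ring of six carbons and one sulfur, running S2, C4, C1, C6, C10, C3, C8 and back to S2. S2 carries two oxygens, each by a double bond, and its two carbon neighbours are C4 and C8. C4 and C8 are methylene carbons, each with two hydrogens. C1 and C3 each bear one hydrogen. C6 carries a methyl group, and C10 carries a pyridine ring, joined through the ring carbon next to the pyridine nitrogen. The double bonds of the ring are C1-C6 and C10-C3, and a single bond joins C6 to C10. In this one step, C4-S2 breaks and C8-S2 breaks, and S2 leaves with its two oxygens as a separate molecule of sulfur dioxide. The seven-membered ring is gone. C4-C1 rises to a double bond. C3-C8 rises to a double bond. C6-C10 rises to a double bond. C1-C6 drops to a single bond, and C10-C3 drops to a single bond. C4 and C8 are now the methylene ends of an open chain. On geometries from B3LYP-D3(BJ)/def2-SVP throughout: electronic energies in the gas phase, with barriers from the reactant at its lowest located minimum. 23.4 kcal/mol at B3LYP-D3(BJ)/def2-SVP, 40.4 kcal/mol at ωB97M-V/def2-TZVP: this step's barrier moves by +17.0 kcal/mol between the two. In its class 137 steps are computed alike, median move +16.9 kcal/mol; eight of ten are found in the span from +16.2 kcal/mol to +17.3 kcal/mol: this step lies inside that span. Take the barrier at B3LYP-D3(BJ)/def2-SVP of a next step computed alike and add the median of its class; the barrier at ωB97M-V/def2-TZVP should lie within 0.7 kcal/mol of that: eight of ten or more of the steps counted came within the allowance. 17.0 kcal/mol is this step's miss with nothing added, 0.1 kcal/mol its miss with the median added (23.4 kcal/mol gives 40.3 kcal/mol, against 40.4 kcal/mol at ωB97M-V/def2-TZVP); the second is within the allowance. This step belongs to the 137 steps counted.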